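Start with the drawing, since the groups tell you where to look. Here is the reaction as drawn: `CC(C)(C)[C:8]#[N+:1][CH-:10]/[CH:7]=[CH:6]\[CH3:9]>>CC(C)(C)/[CH:8]=[N:1]/[CH:10]=[CH:7]\[CH:6]=[CH2:9]`. On the left, a tert-butyl group sits on C8, the carbon of the carbon-nitrogen triple bond, and C8 carries no hydrogen. Next along the chain, N1 bears the plus charge and C10 bears the minus charge. From C10 the chain runs on through C7 to the double bond at C6, and it ends in a methyl group, C9. On the right, the charges are gone. C8 now holds the former H9, its bond to nitrogen is drawn double, and the chain ends in a methylene group at C9.

Two bonds to hydrogen change: H9-C9 breaks and H9-C8 forms. Along the chain, C6-C7 drops to a single bond, while C7-C10 and C9-C6 each rise to a double bond. As drawn, from left to right, this step is a [1,6] shift of hydrogen from a methyl group, cis to the dipole on the far carbon of the vinyl group, to the nitrile carbon of a C-vinyl nitrile ylide, giving a 2-azatriene.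

The saddle point and the minima on both sides were optimised at B3LYP-D3(BJ)/def2-SVP in the gas phase, and each other level here is a single-point energy on those structures. How high is the barrier to carrying H9 across the molecule? How far does that number differ from level to level? And what energy separates the two ends of the step?

The setting, unless another is named: electronic energy, B3LYP-D3(BJ)/def2-SVP, the gas phase, with a barrier measured from the reactant at its lowest located minimum. On these structures the calculation arrives at a barrier of 12.3 kcal/mol above the reactant at its lowest located minimum, in electronic energy at B3LYP-D3(BJ)/def2-SVP in the gas phase. Next in line stands a barrier of 12.5 kcal/mol above the reactant at its lowest located minimum, in electronic energy at B3LYP-D3(BJ)/6-31G(d)//B3LYP-D3(BJ)/def2-SVP in the gas phase. A change of functional brings a barrier of 13.8 kcal/mol above the reactant at its lowest located minimum, in electronic energy at M06-2X/6-31G(d)//B3LYP-D3(BJ)/def2-SVP in the gas phase. The next basis set brings a barrier of 15.5 kcal/mol above the reactant at its lowest located minimum, in electronic energy at M06-2X/def2-TZVP//B3LYP-D3(BJ)/def2-SVP in the gas phase. The final entry is a barrier of 14.6 kcal/mol above the reactant at its lowest located minimum, in electronic energy at ωB97M-V/def2-TZVP//B3LYP-D3(BJ)/def2-SVP in the gas phase.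

Now the two ends of the step, in the same order of levels. The level of the geometry has a reaction energy of -24.2 kcal/mol between the reactant and the product, each at its lowest located minimum, in electronic energy at B3LYP-D3(BJ)/def2-SVP in the gas phase. Next stands a reaction energy of -25.5 kcal/mol between the reactant and the product, each at its lowest located minimum, in electronic energy at B3LYP-D3(BJ)/6-31G(d)//B3LYP-D3(BJ)/def2-SVP in the gas phase. After that comes a reaction energy of -27.7 kcal/mol between the reactant and the product, each at its lowest located minimum, in electronic energy at M06-2X/6-31G(d)//B3LYP-D3(BJ)/def2-SVP in the gas phase. The list continues with a reaction energy of -27.1 kcal/mol between the reactant and the product, each at its lowest located minimum, in electronic energy at M06-2X/def2-TZVP//B3LYP-D3(BJ)/def2-SVP in the gas phase. It closes with a reaction energy of -28.7 kcal/mol between the reactant and the product, each at its lowest located minimum, in electronic energy at ωB97M-V/def2-TZVP//B3LYP-D3(BJ)/def2-SVP in the gas phase.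

Back to the barrier, with each level set beside the one that gave the geometry. In electronic energy in the gas phase, the change from B3LYP-D3(BJ)/def2-SVP to B3LYP-D3(BJ)/6-31G(d)//B3LYP-D3(BJ)/def2-SVP moves the barrier, counted from the reactant at its lowest located minimum, by 0.2 kcal/mol: the two values count as about the same. For the following pair, in electronic energy in the gas phase, the change from B3LYP-D3(BJ)/def2-SVP to M06-2X/6-31G(d)//B3LYP-D3(BJ)/def2-SVP raises the barrier, counted from the reactant at its lowest located minimum, by 1.5 kcal/mol. The third pair reads the same way: in electronic energy in the gas phase, the change from B3LYP-D3(BJ)/def2-SVP to M06-2X/def2-TZVP//B3LYP-D3(BJ)/def2-SVP raises the barrier, counted from the reactant at its lowest located minimum, by 3.2 kcal/mol. For the final pair, in electronic energy in the gas phase, the change from B3LYP-D3(BJ)/def2-SVP to ωB97M-V/def2-TZVP//B3LYP-D3(BJ)/def2-SVP raises the barrier, counted from the reactant at its lowest located minimum, by 2.3 kcal/mol.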